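Notes to self on the halo-ketene pair. Start with what is drawn. The ketene is `O=[C:2]=[CH:4]Cl` in the chloro member and `O=[C:2]=[CH:4]F` in the fluoro member; the partner in both is the five-membered cyclic enol ether `C1C[CH:6]=[CH:7]O1`. The halogen sits directly on C4, an atom that gets a new bond. C2 is the ketene's central carbon, next door to C4 and carrying the carbonyl oxygen. On the other molecule, C7 is bonded to the ring oxygen and C6 is its alkene neighbour. C4-C6 forms and C2-C7 forms, closing a four-membered ring fused to the oxygen ring, as in `O=C1[C@H](Cl)[C@H]2CCO[C@@H]12`. Nothing else differs between the two reactions.

What would one expect from the structures alone? The forecaster reasoned that the enol ether would push charge into the ketene, and that negative charge would collect partly on C4. The forecaster argued that fluorine should donate its lone pairs strongly into the ketene, which would make C2 a poorer electrophile and would put filled lone pairs next to a carbon taking up negative charge. Chlorine was thought to donate less and to spread charge over a softer atom, which should stabilise C4. The forecaster expected the chloro member to have the lower barrier by a clear margin.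

Convention before any energies: the level is ωB97M-V/def2-TZVP//B3LYP-D3(BJ)/def2-SVP in the gas phase and the energies are given in electronic energy, unless something else is named; a barrier is counted from the separated molecules. On which member comes out where, the blind forecast that the chloro member would have the lower barrier does not hold: the barrier in electronic energy above the separated molecules at ωB97M-V/def2-TZVP//B3LYP-D3(BJ)/def2-SVP in the gas phase for the chloro member, 22.1 kcal/mol, is higher than that for the fluoro member, 15.8 kcal/mol. For the size of the gap: the blind forecast of 2.0 kcal/mol for the gap by which the chloro member would lie below the other, both barriers taken in electronic energy above the separated molecules at ωB97M-V/def2-TZVP//B3LYP-D3(BJ)/def2-SVP in the gas phase, came out 8.3 kcal/mol too large. Stated from one member to the other, the barrier in electronic energy above the separated molecules at ωB97M-V/def2-TZVP//B3LYP-D3(BJ)/def2-SVP in the gas phase of the fluoro member lies 6.3 kcal/mol below that of the chloro member.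

Now the two transition states, bond by bond. A definition to keep in mind: bond orders are Wiberg bond orders in the IAO basis and charges are IAO charges, at B3LYP-D3(BJ)/def2-SVP. The halogen stands on C4. The bond to ask about at that atom is C4-C6, and the two members are about the same in the share of its change in bond order that C4-C6 has made and the charge on C7, all at the transition state. For the other new bond, C2-C7 has made 66% of its change in bond order at the transition state of the chloro member, and C2-C7 has made 61% of its change in bond order at the transition state of the fluoro member. Within each member, C2-C7 is further along than C4-C6 at the transition state of the chloro member, and at the transition state of the fluoro member, C2-C7 is further along than C4-C6. As for position on the path, the transition state is central in both members.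

Charges next, beginning at the substituted carbon: the charge on C4 at the transition state of the fluoro member, 0.04 e, is more positive than that at the transition state of the chloro member, -0.27 e. At its neighbour, the charge on C2 at the transition state of the fluoro member, 0.28 e, is more negative than that at the transition state of the chloro member, 0.31 e. On the alkene side the calculation finds a charge of -0.07 e on C6 at the transition state of the chloro member and a charge of -0.09 e on C6 at the transition state of the fluoro member.

Where the step ends: the reaction energy in electronic energy between the separate, relaxed molecules of the two sides at ωB97M-V/def2-TZVP//B3LYP-D3(BJ)/def2-SVP in the gas phase for the chloro member, -31.0 kcal/mol, is higher than that for the fluoro member, -37.2 kcal/mol. Checking the barriers at the level of the geometries too, the barrier in electronic energy above the separated molecules at B3LYP-D3(BJ)/def2-SVP in the gas phase for the chloro member, 16.4 kcal/mol, is higher than that for the fluoro member, 10.8 kcal/mol.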